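`COC(=O)[CH:8]=[N+:5]=[N-:3].C/[N:1]=[CH:7]/CC(F)(F)F`

The ring in which the bonds change runs through C8, N5, N3, N1 and C7, and it stands closed in the product of this reaction: `COC(=O)[CH:8]=[N+:5]=[N-:3].C/[N:1]=[CH:7]/CC(F)(F)F>>COC(=O)[C@H:8]1[N:5]=[N:3][N:1](C)[C@@H:7]1CC(F)(F)F`. The step drawn here, read from left to right, is a 1,3-dipolar cycloaddition of a diazo compound to an imine. The reactant side holds two separate molecules. The first, `COC(=O)[CH:8]=[N+:5]=[N-:3]`, is methyl diazoacetate: C8, N5 and N3 form a chain that ends in a terminal nitrogen, with C8-N5 and N5-N3 drawn as double bonds, a formal positive charge on N5 and a formal negative charge on N3. The methyl ester group sits on C8. The second, `C/[N:1]=[CH:7]/CC(F)(F)F`, is an imine with a C7-N1 double bond, a methyl group on N1 and a trifluoroethyl group on C7; as drawn, these two groups lie on opposite sides of that double bond. The product side holds one molecule, `COC(=O)[C@H:8]1[N:5]=[N:3][N:1](C)[C@@H:7]1CC(F)(F)F`, a triazoline: a five-membered ring with three adjacent nitrogen atoms and no formal charges. Three ring atoms, C8, N5 and N3, come from the diazo compound, and two, C7 and N1, come from the imine. C8-C7 forms between the diazo carbon and the imine carbon. N3-N1 forms between the terminal nitrogen of the diazo group and the imine nitrogen. No bond is broken outright as drawn. C8-N5 drops to a single bond, and C7-N1 drops to a single bond. In the product, the ester group and the trifluoroethyl group stand on adjacent ring carbons, and C8 and C7 are stereocentres with a configuration drawn at each. Energies, geometries and harmonic frequencies alike come from B3LYP-D3(BJ)/def2-SVP, gas phase; throughout this class two molecules become one; a reaction energy here is the product side's energy less the reactant side's, taken between the separate, relaxed molecules of the two sides. This step has an electronic reaction energy of -21.5 kcal/mol; with zero-point energy it stands at -17.0 kcal/mol: a correction of +4.5 kcal/mol. Every vibration keeps some energy even at absolute zero, its zero-point energy; one molecule made from two has more vibrations than the two had together. Across all classes, over 22,029 computed steps in which two molecules become one (none larger than 28 non-hydrogen atoms), the median of the corrections is +4.5 kcal/mol and four in five fall between +3.4 kcal/mol and +5.6 kcal/mol; for a step whose class is not counted, that gives: electronic reaction energy plus 4.5 kcal/mol, margin 1.1 kcal/mol. That count is mostly of cycloadditions, though, and a whole class of any kind can lie outside its margin. In this one class 68 steps are counted: median correction +4.9 kcal/mol, four fifths of them between +4.3 kcal/mol and +5.5 kcal/mol; this step's own correction lies inside that range. To estimate the reaction energy with zero-point energy of a further step of this class, add 4.9 kcal/mol to its electronic reaction energy and allow 0.6 kcal/mol, that range's farthest reach from its median; such a margin covers the correction alone and says nothing of how accurate either reaction energy is. For this step the coarser estimate, -17.0 kcal/mol, meets the computed value to the tenth. Worked with the class's median, -21.5 kcal/mol plus 4.9 kcal/mol comes to -16.6 kcal/mol, 0.4 kcal/mol from the computed -17.0 kcal/mol, inside the class's margin of 0.6 kcal/mol; the nearer estimate is the coarser one.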